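The question is how high the barrier of the step `CS[C:3]([O:9][C@@H:8](CC(F)(F)F)[CH2:1]C)=[S:2]>>C/[CH:1]=[CH:8]\CC(F)(F)F.CS[C:3](=[O:9])[SH:2]` lies, how long the changing bonds are at its transition state and how that transition state looks.

What the forecaster could see were the structures, the bonds that change, the level, the medium and what was asked; what it could not see was any number of the calculation.

The drawing itself offers this much. In the reactant, C3 carries a methylthio group, a double bond to S2 and a single bond to O9, and O9 leads on to C8. C8 bears a trifluoroethyl arm and is joined to C1, and C1 bears a methyl group, H1 and a second hydrogen. H1-S2 forms, while H1-C1 and C8-O9 break. C1-C8 rises to a double bond, O9-C3 rises to a double bond and C3-S2 drops to a single bond. The carbons C1 and C8 become the two ends of the alkene. In the other product, S2 bears the former H1, O9 is the carbonyl oxygen on C3, and the methylthio group has stayed where it was.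

As drawn, from left to right, this step is a Chugaev elimination.

The forecaster pictured S2 plucking H1 from C1 as C8-O9 stretched, with six atoms in one cyclic transition state. It expected H1 to be already on its way to S2, and it guessed a length for H1-S2 from that image. It expected C8-O9 to be clearly stretched, and it guessed a length for that bond too. The forecaster reasoned that the trifluoromethyl group would pull density from C8 and disfavour positive charge there. The forecaster concluded that the ring would be fairly balanced between reactant and product bonding, and that the transition state would be central. The forecaster reasoned that unimolecular eliminations of this kind would be slow, and it guessed a free energy barrier on those grounds.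

Now to the saddle point of the calculation, which carries a single imaginary frequency of 449i cm-1. Of the stretching of the three forming and breaking bonds in the imaginary mode, H1-S2 makes up 49%.

Where the hydrogen leaves carbon, the calculation has H1-C1 at 1.10 Å at the reactant end of the path, and the optimised structure has H1-C1 at 1.23 Å at the transition state.

The new bond to sulfur ends up as H1-S2 at 1.35 Å at the product end of the path, and on the way there the computed geometry has H1-S2 at 1.84 Å at the transition state. The forecast of 1.65 Å for H1-S2 is 0.19 Å shorter than the calculated value.

For the bond that breaks at the oxygen, the reactant has C8-O9 at 1.45 Å at the reactant end of the path, and the saddle point has C8-O9 at 2.10 Å at the transition state. The forecast of 1.98 Å for C8-O9 is 0.12 Å shorter than the calculated value and counts as a hit.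

How far has each bond come? By bond order is meant the Wiberg bond order in the IAO basis, by charge the IAO charge, at B3LYP-D3(BJ)/def2-SVP. The three bonds that form or break stand at a bond order of 0.29 for H1-S2 at the transition state, a bond order of 0.60 for H1-C1 and a bond order of 0.29 for C8-O9. Around the rest of the ring, the same structure has a bond order of 1.31 for C1-C8, a bond order of 1.51 for O9-C3 and a bond order of 1.30 for C3-S2. As for progress, H1-S2 stands at 30% of its change in bond order, and H1-C1 stands at 36% of its change in bond order. On the oxygen side, C8-O9 stands at 67% of its change in bond order, and on average the three forming and breaking bonds stand at 44% of their change in bond order. The blind forecast that the transition state would be central holds: the transition state is central.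

With the geometry described, the energies remain. Here the level is ωB97M-V/def2-TZVP//B3LYP-D3(BJ)/def2-SVP in the gas phase, energies are told in free energy (harmonic, 1 atm) and a barrier is measured from the minimum at the reactant end of the path, save where something else is named. For the whole step the calculation yields a reaction energy that comes to -0.1 kcal/mol in free energy (harmonic, 1 atm) between the minima at the two ends of the path at ωB97M-V/def2-TZVP//B3LYP-D3(BJ)/def2-SVP in the gas phase. The climb to the saddle point comes out as a barrier of 38.6 kcal/mol in free energy (harmonic, 1 atm) above the minimum at the reactant end of the path at ωB97M-V/def2-TZVP//B3LYP-D3(BJ)/def2-SVP in the gas phase. The blind forecast of 35.0 kcal/mol for the barrier in free energy (harmonic, 1 atm) above the minimum at the reactant end of the path at ωB97M-V/def2-TZVP//B3LYP-D3(BJ)/def2-SVP in the gas phase lies 3.6 kcal/mol under the calculated value.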